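The question is which bonds have to be made and broken in `CC(=O)O/[CH:5]=[CH:2]\[CH:7]=[CH2:3].O=C1OC[CH:6]=[CH:4]1>>CC(=O)O[C@@H:5]1[CH:2]=[CH:7][CH2:3][C@H:4]2C(=O)OC[C@@H:6]12`, and what barrier this step has. The step drawn here, read from left to right, is a Diels-Alder reaction.

Two bonds have to be made, C3-C4 and C5-C6, and no bond breaks outright. C3-C7, C2-C5 and C4-C6 each drop to a single bond, and C7-C2 rises to a double bond.

The diene `[CH2:3]=[CH:7]/[CH:2]=[CH:5]\OC(C)=O` is an open chain of four carbons, running C5, C2, C7, C3, with one double bond between C2 and C5 and another between C3 and C7. C3 is a bare methylene end. C5 carries an acetoxy group through its oxygen and one hydrogen, while C2 and C7 each carry one hydrogen. As drawn, the acetoxy oxygen and C7 stand cis across the C2-C5 double bond.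

The dienophile `O=C1[CH:4]=[CH:6]CO1` is a butenolide, a lactone ring of five atoms, with its one carbon-carbon double bond between C4 and C6. C4 is bonded to the carbonyl carbon of the lactone. C6 is bonded to the ring methylene, which carries the ring oxygen. Each of C4 and C6 bears one hydrogen. The new bonds join the methylene end C3 to C4, and the acetoxy-bearing C5 to C6.

At the saddle point the reacting atoms form a ring of six atoms, and the transition state is endo.

New in the product `CC(=O)O[C@@H:5]1[CH:2]=[CH:7][CH2:3][C@H:4]2C(=O)OC[C@@H:6]12` is a six-membered carbon ring that shares C4-C6 with the lactone and holds its double bond at C7-C2. C4, C5 and C6 are now stereocentres as drawn, and C5 still bears the acetoxy group.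

Electronic energies in the gas phase, barriers from the separated molecules; both levels on geometries from B3LYP-D3(BJ)/def2-SVP. From B3LYP-D3(BJ)/def2-SVP to B3LYP-D3(BJ)/def2-TZVP this step's barrier goes from 15.5 kcal/mol to 20.4 kcal/mol: by +4.9 kcal/mol. Over 3,831 steps of the class, computed alike, that change has a median of +4.1 kcal/mol; its middle eight tenths run from +3.3 kcal/mol to +5.1 kcal/mol: this step lies inside that span. The barrier at B3LYP-D3(BJ)/def2-SVP with the class's median added came within 1.0 kcal/mol of the barrier at B3LYP-D3(BJ)/def2-TZVP in eight of ten or more of these steps: allow for as much on a next step of the class. Held against this step: the sum, 19.6 kcal/mol, lies 0.8 kcal/mol from the barrier at B3LYP-D3(BJ)/def2-TZVP, 20.4 kcal/mol: inside the allowance.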